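Look at `CC[N-:6]/[N+:9](C)=[N:2]/C.COC(=O)[CH:3]=[CH2:4]>>CC[N:6]1[N:9](C)[N:2](C)[C@@H:3](C(=O)OC)[CH2:4]1` and read off which groups sit on the reacting atoms: an ethyl group on N6, a methyl group on N9, a methyl group on N2, a methyl ester group on C3 and two hydrogens on C4. The step drawn here, read from left to right, is a 1,3-dipolar cycloaddition of an azimine to an alkene.

Which molecule brings which atoms? The azimine `CC[N-:6]/[N+:9](C)=[N:2]/C` brings a chain of three nitrogens, N6, N9 and N2. As drawn, N6 carries the formal negative charge, N9 carries the formal positive charge, and N9 is double-bonded to N2. The two ends of that chain are N6 and N2, and you find N9 in the middle with its own methyl group. The alkene `COC(=O)[CH:3]=[CH2:4]` brings C3 and C4. C3 holds one hydrogen and the ester group, whose carbonyl carbon is bonded directly to C3, while C4 is the terminal methylene carbon.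

Which ends meet? Two bonds form: N2-C3 joins the methyl-bearing end of the nitrogen chain to the ester-bearing alkene carbon, and N6-C4 joins the ethyl-bearing end to the methylene carbon. And the drawn double bonds? N2-N9 drops to a single bond, and C3-C4 drops to a single bond. What do you get? You get `CC[N:6]1[N:9](C)[N:2](C)[C@@H:3](C(=O)OC)[CH2:4]1`, whose new ring holds N6, N9, N2, C3 and C4. The formal charges on N6 and N9 are gone, and C3 is now a stereocentre.

Barriers from the separated molecules, in electronic energy, in the gas phase, on geometries optimised at B3LYP-D3(BJ)/def2-SVP. This step's numbers are for its exo transition state. This step's barrier reads 17.0 kcal/mol at B3LYP/def2-SVP and 6.4 kcal/mol at B3LYP-D3(BJ)/def2-SVP, a move by -10.6 kcal/mol. For that change the class's median is -10.3 kcal/mol over 154 steps computed alike; eight of ten lie between -11.6 kcal/mol and -8.5 kcal/mol; this step lies inside that span. A next step of this class computed alike: its barrier at B3LYP/def2-SVP plus the class's median, give or take 1.8 kcal/mol, is what to expect at B3LYP-D3(BJ)/def2-SVP: it held in eight of ten or more of these steps. On this step itself 17.0 kcal/mol with the median added gives 6.7 kcal/mol, 0.3 kcal/mol from the 6.4 kcal/mol at B3LYP-D3(BJ)/def2-SVP: within that allowance.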